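The bonds to be made and broken are named by the labels in `C/[N:9]=[C:1](\C)[O:2][c:6]1ccc(-c2ncco2)cc1>>C[N:9]([C:1](C)=[O:2])[c:6]1ccc(-c2ncco2)cc1`. The step drawn here, read from left to right, is a Chapman rearrangement. C6-N9 forms and C6-O2 breaks: the aryl carbon C6 passes from O2 to N9. The reactant, `C/[N:9]=[C:1](\C)[O:2][c:6]1ccc(-c2ncco2)cc1`, is an aryl imidate. Its carbon C1 has three partners: a methyl group, O2 by a single bond and N9 by a double bond. N9 carries a methyl group as its other partner. O2 links C1 to C6, a carbon of a benzene ring; C6 bears no hydrogen, and its two ring neighbours each carry one hydrogen. At the ring carbon opposite C6 stands an oxazole ring, attached through the carbon that lies between its nitrogen and its oxygen. The product, `C[C:1](=[O:2])[N:9](C)[c:6]1ccc(-c2ncco2)cc1`, is an acetamide and an isomer of the reactant. O2-C1 rises to a double bond, and C1-N9 drops to a single bond. O2 then has C1 as its single partner, a carbonyl oxygen. N9 carries three single bonds, to its methyl group, to C1 and to C6, and bears no hydrogen. Neither structure carries a formal charge. A solvent model enters by single points alone, on the geometries optimised in the gas phase; barriers are heights above the reactant at its lowest located minimum; barriers are told in electronic energy, at B3LYP-D3(BJ)/def2-SVP. In the gas phase this step's barrier is 38.7 kcal/mol; in a conductor-like polarizable continuum model of acetonitrile it is 34.7 kcal/mol: the change of medium shifts the barrier by -4.0 kcal/mol. Taking the 151 counted steps of the class together, the barrier shifts by a median of -2.1 kcal/mol, in eight of ten steps by -3.5 kcal/mol to -1.1 kcal/mol; this step is one of the counted; it lies below that span. Where a further step of this class comes in, its barrier in the gas phase less 2.1 kcal/mol stands for the one in the conductor-like model of acetonitrile; the margin that goes with the estimate is 1.4 kcal/mol, the span's greatest distance from the median; the margin tells how well the one medium's barrier can stand in for the other's, nothing on the continuum model's accuracy; at 1.4 kcal/mol the margin is over half of the median's 2.1 kcal/mol: the rule says which way the barrier shifts rather than how far. This step's barrier by the rule is 38.7 kcal/mol less 2.1 kcal/mol, which is 36.6 kcal/mol, while the conductor-like model of acetonitrile gives 34.7 kcal/mol, a distance of 1.9 kcal/mol, outside the margin; the barrier in the gas phase, left as it is, lies 4.0 kcal/mol from the value computed in the conductor-like model of acetonitrile.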